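`Cl/[CH:9]=[CH:5]\[CH:4]=[CH2:2].FC[CH:8]=[O:7]`

The question is what happens to the barrier and the transition state of this ring closure when the group on C9 of the diene is methoxy in one member and chloro in the other. The chloro member is drawn as `Cl/[CH:9]=[CH:5]\[CH:4]=[CH2:2].FC[CH:8]=[O:7]>>FC[C@@H:8]1[CH2:2][CH:4]=[CH:5][C@@H:9](Cl)[O:7]1`. Its diene, `[CH2:2]=[CH:4]/[CH:5]=[CH:9]\Cl`, carries the chloro group on C9, a terminal carbon of the diene, with C5 as its neighbour. The methoxy member has the diene `[CH2:2]=[CH:4]/[CH:5]=[CH:9]\OC`, with the methoxy group on that same atom. The aldehyde `[O:7]=[CH:8]CF` is common to both. Two bonds form, C2-C8 and C9-O7, and a ring of six atoms closes, so the one change stands directly on an atom that takes on a new bond.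

The forecaster reasoned that electron density would flow from the diene into the carbonyl of the aldehyde. It reasoned that the barrier would depend on the electron richness of the diene and on the charge that C9 could carry. The methoxy group was expected to act as a strong donor and to stabilise positive character at C9. The chloro group was expected to leave the diene about as poor in electrons as butadiene itself and to give C9 no comparable help. The forecaster concluded that the methoxy member should have the lower barrier, and it guessed a figure for the gap between the two.

What follows is electronic energy at ωB97M-V/def2-TZVP on geometries from B3LYP-D3(BJ)/def2-SVP in the gas phase, with each barrier counted from the separated molecules, wherever nothing else is named. The blind forecast that the methoxy member would have the lower barrier holds: the barrier in electronic energy above the separated molecules at ωB97M-V/def2-TZVP//B3LYP-D3(BJ)/def2-SVP in the gas phase for the methoxy member, 17.8 kcal/mol, is lower than that for the chloro member, 28.5 kcal/mol. On the width of the gap, the blind forecast of 6.0 kcal/mol for the gap by which the methoxy member would lie below the other, both barriers taken in electronic energy above the separated molecules at ωB97M-V/def2-TZVP//B3LYP-D3(BJ)/def2-SVP in the gas phase, came out 4.7 kcal/mol too small. Put from one member to the other, the barrier in electronic energy above the separated molecules at ωB97M-V/def2-TZVP//B3LYP-D3(BJ)/def2-SVP in the gas phase of the chloro member lies 10.7 kcal/mol above that of the methoxy member.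

The group sits on C9. The bond to ask about next is C9-O7. By bond order is meant the Wiberg bond order in the IAO basis, at B3LYP-D3(BJ)/def2-SVP. The two members are about the same in the mean share of their change in bond order that the two forming bonds have made and the share of its change in bond order that C9-O7 has made, all at the transition state.

Then there is C2-C8, the other forming bond, at the far end of the diene. C2-C8 has made 50% of its change in bond order at the transition state of the methoxy member, and C2-C8 has made 45% of its change in bond order at the transition state of the chloro member. At the transition state of the methoxy member, C2-C8 is further along than C9-O7.

How evenly do the two forming bonds change? The synchronicity at the transition state of the methoxy member, 0.72, is smaller than that at the transition state of the chloro member, 0.85. As for the place of the saddle point on the path, the transition state is early in both members.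

The step ends at `FC[C@@H]1CC=C[C@@H](Cl)O1` for the chloro member and at `CO[C@@H]1C=CC[C@@H](CF)O1` for the methoxy member. The reaction energy in electronic energy between the separate, relaxed molecules of the two sides at ωB97M-V/def2-TZVP//B3LYP-D3(BJ)/def2-SVP in the gas phase for the methoxy member, -35.7 kcal/mol, is lower than that for the chloro member, -34.3 kcal/mol.

One further pair of barriers closes the answer. The barrier in electronic energy above the separated molecules at B3LYP-D3(BJ)/def2-SVP in the gas phase for the methoxy member, 11.4 kcal/mol, is lower than that for the chloro member, 22.0 kcal/mol.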